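In `C[n:5]1[n:7][n:9][c:8](-c2ccccc2-c2cccc(Cl)c2)[n:1]1>>C[N-:5][N+:1]#[C:8]c1ccccc1-c1cccc(Cl)c1.[N:7]#[N:9]` two bonds have to break, C8-N9 and N5-N7, and no new link between two atoms is drawn.

As drawn, from left to right, this step is a loss of dinitrogen from a 2-substituted tetrazole to a nitrile imine.

What does the left side hold? It holds one molecule, `Cn1nnc(-c2ccccc2-c2cccc(Cl)c2)n1`. Its core is a five-membered ring of four nitrogen atoms and one carbon atom, and the ring as drawn carries no formal charge.

Where do the two bonds lie in that ring? C8 is the ring carbon, and C8-N9 is one of its two ring bonds. The ring atoms N7 and N9 stand between N5 and C8.

What is attached at the reacting atoms? N5 bears a methyl group. C8 bears a phenyl ring. The ortho position of that phenyl ring holds a second phenyl ring, which has a chlorine atom meta to the link between the two rings.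

What does the right side hold? It holds two molecules. N7 and N9 make up dinitrogen, `[N:7]#[N:9]`, with N7-N9 drawn as a triple bond. The remaining ring atoms, C8, N1 and N5, make up an open chain, `C[N-:5][N+:1]#[C:8]c1ccccc1-c1cccc(Cl)c1`.

How is that chain drawn? C8-N1 is a triple bond. N1 carries a formal positive charge and N5 a formal negative charge.

Geometries, harmonic frequencies and energies are all computed at B3LYP-D3(BJ)/def2-SVP in the gas phase; for both reaction energies the reactant side's energy is taken off the product side's: a difference between the separate, relaxed molecules of the two sides; throughout this class one molecule becomes two; 298.15 K, every species an ideal gas at 1 atm. This step's reaction energy is 23.5 kcal/mol in electronic energy and 7.8 kcal/mol in free energy: a correction of -15.7 kcal/mol. -12.4 kcal/mol is the entropy term by itself: splitting one molecule into two trades vibration for translation and rotation; the remaining -3.3 kcal/mol of the correction comes from zero-point energy and thermal enthalpy. Taking every class together, over 8,144 computed steps in which one molecule becomes two, none larger than 24 non-hydrogen atoms, the corrections centre on a median of -15.1 kcal/mol, with four in five between -17.1 kcal/mol and -13.3 kcal/mol; for a similar step of a class not counted here: take 15.1 kcal/mol off its electronic reaction energy; margin 2.0 kcal/mol. That margin comes from the steps counted, most of which lose a small molecule, and does not hold for every class: many steps that split a molecule take off about 18 kcal/mol. The 274 steps counted for this class have their median correction at -16.5 kcal/mol, and four in five of the corrections lie between -17.2 kcal/mol and -15.7 kcal/mol; this step's own correction lies at the upper end of that range. The class's rule gives a further step's reaction energy in free energy as its electronic reaction energy less 16.5 kcal/mol, give or take 0.8 kcal/mol, as far as that range reaches from the median; neither margin says how accurate a reaction energy is at this level: each measures the spread of the correction. For this step the coarser estimate is 8.4 kcal/mol, the computed value 7.8 kcal/mol: 0.6 kcal/mol away, inside the coarser rule's margin of 2.0 kcal/mol. By the class's median, 23.5 kcal/mol less 16.5 kcal/mol, the estimate for this step is 7.0 kcal/mol: a gap of 0.8 kcal/mol to the computed 7.8 kcal/mol, inside the class's margin of 0.8 kcal/mol; here the coarser rule comes nearer.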